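Which groups stand on the reacting atoms of `COC(=O)c1cc[c:4]([O:7]/[C:2](C(F)(F)F)=[N:1]/C)cc1`? C2 carries the trifluoromethyl group and N1 carries a methyl group. O7 joins C2 to C4, a ring carbon with the ester group para to it. The step as drawn is `COC(=O)c1cc[c:4]([O:7]/[C:2](C(F)(F)F)=[N:1]/C)cc1>>COC(=O)c1cc[c:4]([N:1](C)[C:2](C(F)(F)F)=[O:7])cc1`. The C4-N1 bond forms and the C4-O7 bond breaks. O7-C2 rises to a double bond and C2-N1 drops to a single bond. As drawn, from left to right, this step is a Chapman rearrangement.

What should this cost, and what should it release? The forecaster pictured N1 attacking C4 while C4-O7 broke. The ester group should stabilise negative charge in the ring and ease the climb. The trifluoromethyl group should make N1 a weaker nucleophile. The forecaster judged that a poorly aligned approach to the ring would keep the barrier costly. The forecaster expected the product to lie below the reactant. A stronger carbonyl and delocalisation of the N1 lone pair into it should drive that.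

How high is the saddle point? Energies are given in electronic energy at ωB97M-V/def2-TZVP//B3LYP-D3(BJ)/def2-SVP in the gas phase, unless something else is named, and a barrier is counted from the reactant at its lowest located minimum. The calculation gives a barrier of 41.1 kcal/mol in electronic energy above the reactant at its lowest located minimum at ωB97M-V/def2-TZVP//B3LYP-D3(BJ)/def2-SVP in the gas phase. The blind forecast of 40.0 kcal/mol for the barrier in electronic energy above the reactant at its lowest located minimum at ωB97M-V/def2-TZVP//B3LYP-D3(BJ)/def2-SVP in the gas phase was 1.1 kcal/mol too low, which counts as a hit.

What happens to that number in other kinds of energy? Zero-point energy is the vibrational energy that a molecule keeps even in its lowest state. With this term comes a barrier of 39.2 kcal/mol in electronic energy with zero-point energy above the reactant at its lowest located minimum at ωB97M-V/def2-TZVP//B3LYP-D3(BJ)/def2-SVP in the gas phase. Going from electronic energy to electronic energy with zero-point energy at B3LYP-D3(BJ)/def2-SVP in the gas phase lowers the barrier, counted from the reactant at its lowest located minimum, by 1.9 kcal/mol. The next kind brings a barrier of 39.2 kcal/mol in enthalpy above the reactant at its lowest located minimum at ωB97M-V/def2-TZVP//B3LYP-D3(BJ)/def2-SVP in the gas phase. Free energy then brings a barrier of 39.1 kcal/mol in free energy (harmonic, 1 atm) above the reactant at its lowest located minimum at ωB97M-V/def2-TZVP//B3LYP-D3(BJ)/def2-SVP in the gas phase. The treatment of the low modes gives a barrier of 39.1 kcal/mol in free energy (low modes after Grimme, 1 atm) above the reactant at its lowest located minimum at ωB97M-V/def2-TZVP//B3LYP-D3(BJ)/def2-SVP in the gas phase. The standard state comes next, with a barrier of 39.1 kcal/mol in free energy (harmonic, 1 M) above the reactant at its lowest located minimum at ωB97M-V/def2-TZVP//B3LYP-D3(BJ)/def2-SVP in the gas phase. Both changes at once give a barrier of 39.1 kcal/mol in free energy (low modes after Grimme, 1 M) above the reactant at its lowest located minimum at ωB97M-V/def2-TZVP//B3LYP-D3(BJ)/def2-SVP in the gas phase.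

How far does the method move the barrier on fixed geometries? On the geometries optimised at B3LYP-D3(BJ)/def2-SVP, the saddle point's and those of the minima on both sides, the barrier in electronic energy above the reactant at its lowest located minimum in the gas phase comes to 41.9 kcal/mol at B3LYP-D3(BJ)/def2-SVP, 41.7 kcal/mol at B3LYP/6-31G(d), 44.6 kcal/mol at M06-2X/6-311+G(d,p), 40.8 kcal/mol at PBE0-D3(BJ)/def2-SVP and 41.1 kcal/mol at ωB97M-V/def2-TZVP. Taking the other levels in turn, in electronic energy in the gas phase, the change from B3LYP-D3(BJ)/def2-SVP to B3LYP/6-31G(d)//B3LYP-D3(BJ)/def2-SVP moves the barrier, counted from the reactant at its lowest located minimum, by 0.2 kcal/mol, which counts as about the same. Next, in electronic energy in the gas phase, the change from B3LYP-D3(BJ)/def2-SVP to M06-2X/6-311+G(d,p)//B3LYP-D3(BJ)/def2-SVP raises the barrier, counted from the reactant at its lowest located minimum, by 2.8 kcal/mol. Finally, in electronic energy in the gas phase, the change from B3LYP-D3(BJ)/def2-SVP to PBE0-D3(BJ)/def2-SVP//B3LYP-D3(BJ)/def2-SVP lowers the barrier, counted from the reactant at its lowest located minimum, by 1.1 kcal/mol.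

And a surrounding medium? Going from the gas phase to a conductor-like polarizable continuum model of toluene at B3LYP-D3(BJ)/def2-SVP, in electronic energy, lowers the barrier, counted from the reactant at its lowest located minimum, by 1.5 kcal/mol. Then, going from the gas phase to the SMD (solvation model based on density) continuum model of toluene at B3LYP-D3(BJ)/def2-SVP, in electronic energy, lowers the barrier, counted from the reactant at its lowest located minimum, by 1.7 kcal/mol. For the other medium, going from the gas phase to a conductor-like polarizable continuum model of acetonitrile at B3LYP-D3(BJ)/def2-SVP, in electronic energy, lowers the barrier, counted from the reactant at its lowest located minimum, by 2.9 kcal/mol. Then, going from the gas phase to the SMD (solvation model based on density) continuum model of acetonitrile at B3LYP-D3(BJ)/def2-SVP, in electronic energy, lowers the barrier, counted from the reactant at its lowest located minimum, by 3.3 kcal/mol.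

Where does the step lead? The path has a -17.6 kcal/mol reaction energy in electronic energy between the minima at the two ends of the path at ωB97M-V/def2-TZVP//B3LYP-D3(BJ)/def2-SVP in the gas phase. It also has a -18.8 kcal/mol reaction energy in electronic energy between the minima at the two ends of the path at B3LYP-D3(BJ)/def2-SVP in the gas phase. The step has a -20.7 kcal/mol reaction energy in electronic energy between the separate, relaxed molecules of the two sides at ωB97M-V/def2-TZVP//B3LYP-D3(BJ)/def2-SVP in the gas phase. The blind forecast of -18.0 kcal/mol for the reaction energy in electronic energy between the separate, relaxed molecules of the two sides at ωB97M-V/def2-TZVP//B3LYP-D3(BJ)/def2-SVP in the gas phase was 2.7 kcal/mol too high.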